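`CO[B:5](OC)[CH2:8][C:2]#[CH:1].CCC[CH:4]=[O:9]`

The bonds at issue are C1-C4, B5-O9 and C8-B5, in the reaction `CO[B:5](OC)[CH2:8][C:2]#[CH:1].CCC[CH:4]=[O:9]>>CCC[C@H:4]([CH:1]=[C:2]=[CH2:8])[O:9][B:5](OC)OC`. As drawn, from left to right, this step is a propargylboration of an aldehyde, in which the far end of the triple bond takes the carbonyl carbon over a ring of six. The left side holds two molecules. One is the propargylic boronate ester `[CH:1]#[C:2][CH2:8][B:5](OC)OC`, in which boron B5 bears two methoxy groups and is bonded to the methylene carbon C8; C8 is attached to the alkyne carbon C2, whose triple bond runs to C1, a terminal carbon with one hydrogen. The other is butanal, `CCC[CH:4]=[O:9]`, whose aldehyde carbon C4 carries one hydrogen and a propyl chain and is double-bonded to O9. The right side holds one molecule, the borate ester `[CH2:8]=[C:2]=[CH:1][C@@H:4](CCC)[O:9][B:5](OC)OC`. Two bonds form: C1-C4 joins the alkyne terminus to the aldehyde carbon, and B5-O9 joins boron to the carbonyl oxygen. One bond breaks: C8-B5 is lost, and C8 carries no boron on the product side. O9-C4 drops to a single bond. C1-C2 drops to a double bond, and C2-C8 rises to a double bond, which leaves C2 as the middle carbon of an allene with a methylene end at C8. C4 is a stereocentre in the drawn product, with one configuration given; O9 links it to boron, and B5 has three oxygen atoms around it. In this class two molecules become one; everything here is at B3LYP-D3(BJ)/def2-SVP in the gas phase, the geometries and harmonic frequencies too; a reaction energy here is the product side's energy less the reactant side's, taken between the separate, relaxed molecules of the two sides. The electronic reaction energy of this step, -47.5 kcal/mol, becomes -43.9 kcal/mol with zero-point energy: the correction amounts to +3.6 kcal/mol. The correction is a change in zero-point energy, the energy that every vibration keeps even at absolute zero: two molecules end as one, so free motion has turned into further vibrations, and the product side holds more zero-point energy. Across all classes, over 22,029 computed steps in which two molecules become one (none larger than 28 non-hydrogen atoms), the correction has a median of +4.5 kcal/mol, and four in five lie between +3.4 kcal/mol and +5.6 kcal/mol; where no class is known, add 4.5 kcal/mol to the electronic reaction energy and keep a margin of 1.1 kcal/mol. That count is mostly of cycloadditions, though, and a whole class of any kind can lie outside its margin. +3.6 kcal/mol is the median correction of 34 counted steps of this one class; four in five of them lie from +3.1 kcal/mol to +4.2 kcal/mol; this step's own correction lies inside that range. Knowing the class sharpens the estimate: add 3.6 kcal/mol to the electronic reaction energy of a further step to reach the one with zero-point energy, margin 0.6 kcal/mol (how far that range reaches from its median); both margins are on the correction between the two kinds of energy, neither on the level's own error. Worked on this step, the rule by the count of molecules gives -43.0 kcal/mol; computed: -43.9 kcal/mol; 0.9 kcal/mol apart, inside the count's margin of 1.1 kcal/mol. The class's rule on this step: -47.5 kcal/mol plus 3.6 kcal/mol gives -43.9 kcal/mol, which is the computed value to the tenth; of the two the class's rule lands nearer.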